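`c12oc(=O)cc(c2cccc1)-n1cc(nn1)Cn1cnc2[c:1](nc(F)nc12)[Cl:3].C[S-:8]`

The bonds at issue are C1-S8 and C1-Cl3, as labelled in `c12oc(=O)cc(c2cccc1)-n1cc(nn1)Cn1cnc2[c:1](nc(F)nc12)[Cl:3].C[S-:8]>>c1cc2c(cc(=O)oc2cc1)-n1cc(nn1)Cn1c2nc(F)n[c:1](c2nc1)[S:8]C.[Cl-:3]`. C1-S8 forms and C1-Cl3 breaks, and these are the only two bonds that change. What happens here is an attack of an anion on an aromatic carbon that carries a halogen.

The structures show what surrounds the reacting carbon. The substrate holds a six-membered ring with two nitrogens, fused to a five-membered ring that also has two nitrogens. C1 belongs to the six-membered ring and bears Cl3. Its ring neighbours are a nitrogen and a fusion carbon, and that nitrogen joins it to the carbon bearing fluorine. A nitrogen of the five-membered ring carries a methylene link to the rest of the substrate. On the other side, S8 bears the negative charge of the methanethiolate and a methyl group.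

What separates C1 and S8 in the transition state, and what has become of C1-Cl3 there? The reactant has a C1-Cl3 separation of 1.72 Å at the path's start. The saddle point has 2.55 Å for C1-S8 and 1.74 Å for C1-Cl3 in the transition structure. The reference for the new bond is C1-S8 measuring 1.74 Å at the product end.

Do the bond orders give the same reading of the two bonds? For these numbers, the charges and the Wiberg bond orders stem from GFN2-xTB. The saddle point carries a bond order of 0.31 for C1-S8 in the transition state and a bond order of 0.97 for C1-Cl3. Which partner supplies electrons? The methanethiolate has given up charge at the transition state, and the substrate has taken up charge at the transition state.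

How high is the saddle point, and what is the balance between the two sides? Barriers start from the partners' complex, in gas-phase free energy (298 K, 1 atm, Grimme's treatment of low modes), unless noted. The origin of the energies and structures is a neural network potential, OrbMol v2. The calculation arrives at a barrier that comes to 5.5 kcal/mol. For the step as a whole, it has a reaction energy that comes to -18.2 kcal/mol from one end of the path to the other, the products staying together as one complex. The path was followed from a single starting conformer. The potential mimics ωB97M-V/def2-TZVPD. To match DFT on similar steps, the energy of the saddle point was lowered by three tenths of a kcal/mol.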